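Question: how does the barrier of the rearrangement of `C[C:2](=[O:5])[C:6](=O)N[CH:4]=[O:3]` to `C/[C-]=[O+]/C1NC(=O)O1` move when the same saddle point is evaluated with other functionals and another basis set?

Answer. The bonds change within a ring of five atoms at the saddle point: C2, O5, C4, O3 and C6. In the reactant `C[C:2](=[O:5])[C:6](=O)N[CH:4]=[O:3]` the ketone carbon C2 carries the oxygen O5 and is joined to the amide carbon C6. The formyl carbon C4 carries the oxygen O3 and hangs on the nitrogen that C6 also holds. Reading the product `C/[C-:2]=[O+:5]/[CH:4]1N[C:6](=O)[O:3]1` against this, the carbon-carbon link C6-C2 breaks. In the same step C6-O3 forms, and C4-O5 forms as well. The formyl double bond C4-O3 drops to a single bond. The product holds a ring of four atoms made of C4, the nitrogen, C6 and O3. Outside that ring O5 bears a formal positive charge and C2 a formal negative charge, with the methyl group still on C2.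

Three things are open. How high is the climb at the level that gave the geometries? What does the dispersion term do to it? What does the other functional with its own basis set make of the same climb?

On conventions, what follows is electronic energy at B3LYP-D3(BJ)/def2-SVP in the gas phase wherever nothing else is named, with each barrier counted from the minimum at the reactant end of the path. For the climb itself the calculation gives a barrier of 86.5 kcal/mol in electronic energy above the minimum at the reactant end of the path at B3LYP-D3(BJ)/def2-SVP in the gas phase. The product minimum then stands at a reaction energy of 72.2 kcal/mol in electronic energy between the minima at the two ends of the path at B3LYP-D3(BJ)/def2-SVP in the gas phase.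

Next comes the same functional with the dispersion term left out. Here the calculation gives a barrier of 85.4 kcal/mol in electronic energy above the minimum at the reactant end of the path at B3LYP/def2-SVP//B3LYP-D3(BJ)/def2-SVP in the gas phase. Beside it stands a reaction energy of 70.4 kcal/mol in electronic energy between the minima at the two ends of the path at B3LYP/def2-SVP//B3LYP-D3(BJ)/def2-SVP in the gas phase. Seen from the other side, at B3LYP-D3(BJ)/def2-SVP, in electronic energy, the D3(BJ) dispersion term raises the barrier, counted from the minimum at the reactant end of the path, by 1.1 kcal/mol.

The remaining level changes functional and basis set. Its single points give a barrier of 83.5 kcal/mol in electronic energy above the minimum at the reactant end of the path at M06-2X/def2-TZVP//B3LYP-D3(BJ)/def2-SVP in the gas phase. For the two ends of the path they give a reaction energy of 65.3 kcal/mol in electronic energy between the minima at the two ends of the path at M06-2X/def2-TZVP//B3LYP-D3(BJ)/def2-SVP in the gas phase. According to the calculation, going from B3LYP-D3(BJ)/def2-SVP to M06-2X/def2-TZVP//B3LYP-D3(BJ)/def2-SVP, in electronic energy in the gas phase, lowers the barrier, counted from the minimum at the reactant end of the path, by 3.0 kcal/mol.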